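What are the two molecules of `C[Si](C)(C)C[CH2:8][C:4]Cl>>C[Si](C)(C)C/[CH:8]=[CH:4]\Cl`, and which bonds distinguish them? In the reactant, a chlorine atom sits on C4, and a trimethylsilylmethyl group sits on the neighbouring carbon, C8. As drawn, from left to right, this step is a 1,2-shift of hydrogen in a singlet carbene.

The reactant is a chlorocarbene with C4 as its carbene carbon. C8 is a methylene carbon, and H8 is one of its two hydrogens. The silicon atom is bonded to neither reacting carbon: one methylene carbon lies between it and C8. The product is a chloroalkene, an isomer of the reactant, in which C4 and C8 are the two carbons of the double bond. It carries the chlorine on C4 and the trimethylsilylmethyl group on C8. One bond is new on the product side: C4-H8 forms. One bond is gone: C8-H8 breaks. C8-C4, drawn as a single bond in the carbene, rises to a double bond in the chloroalkene.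

The class is one in which one molecule becomes another; the two reaction energies told here are taken between the reactant and the product, each at its lowest located minimum, as the product side's energy less the reactant side's; a single level serves throughout, B3LYP-D3(BJ)/def2-SVP in the gas phase, for geometries and harmonic frequencies too; free energies are for ideal gases at 298.15 K, each species at 1 atm. The correction of this step is +1.8 kcal/mol: its reaction energy is -64.3 kcal/mol in electronic energy and -62.5 kcal/mol in free energy. By itself the entropy term is +0.3 kcal/mol: no molecule is gained or lost, so little free motion is traded for vibration or back; the remaining +1.5 kcal/mol of the correction comes from zero-point energy and thermal enthalpy. Over 14,077 computed steps of every class in which one molecule becomes another (up to 26 non-hydrogen atoms), the middle one of the corrections is 0.0 kcal/mol; four in five stay between -1.7 kcal/mol and +2.8 kcal/mol; for a step whose class is not counted, that gives: the electronic reaction energy as it stands, margin 2.8 kcal/mol. For the 117 steps counted in this class alone the correction has a median of +1.7 kcal/mol and spans +0.3 kcal/mol to +2.8 kcal/mol in four cases of five; the step told here stands inside that range. Knowing the class sharpens the estimate: add 1.7 kcal/mol to the electronic reaction energy of a further step to reach the one in free energy, margin 1.4 kcal/mol, that range's farthest reach from its median; what the margin covers is the correction's spread, not the error of a reaction energy. Worked on this step, the rule by the count of molecules keeps -64.3 kcal/mol; computed: -62.5 kcal/mol; 1.8 kcal/mol apart, inside the count's margin of 2.8 kcal/mol. The class's rule yields -64.3 kcal/mol plus 1.7 kcal/mol, that is -62.6 kcal/mol, and leaves 0.1 kcal/mol to the computed -62.5 kcal/mol: inside the class's margin of 1.4 kcal/mol; here the class's rule comes nearer.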